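How high is the barrier of this step, and how far does that figure depend on the kind of calculation behind it?

Begin with the groups on the reacting atoms, in the step as drawn: `C[C:4](C)=[N+:7]=[N-:2].FC(F)(F)[C:6]#[N:9]>>C[C:4]1(C)[N:7]=[N:2][N:9]=[C:6]1C(F)(F)F`. The step drawn here, read from left to right, is a 1,3-dipolar cycloaddition of a diazo compound to a nitrile.

Take the diazo compound `C[C:4](C)=[N+:7]=[N-:2]` by itself. C4 carries two methyl groups and no hydrogen, and it is doubly bonded to N7. N7 holds the formal positive charge and is doubly bonded in turn to N2, the terminal atom, which holds the formal negative charge. The chain of three atoms thus has a carbon at one end and a nitrogen at the other, and these two ends are the atoms that take up new bonds.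

The nitrile `FC(F)(F)[C:6]#[N:9]` offers two reacting atoms of its own. C6 carries the trifluoromethyl group, with its three fluorine atoms, and is triply bonded to N9, a terminal nitrogen with nothing else attached.

Now pair the ends: carbon meets carbon, and nitrogen meets nitrogen. C4-C6 forms on one side and N2-N9 forms on the other, two new bonds in all. C4-N7 drops to a single bond, and C6-N9 drops to a double bond. N7-N2 is drawn as a double bond on both sides of the arrow.

What is new in the product `C[C:4]1(C)[N:7]=[N:2][N:9]=[C:6]1C(F)(F)F` is a five-membered ring of C4, N7, N2, N9 and C6 that carries no formal charges. C4 now bears four single bonds, two of them to its methyl groups; C6 bears the trifluoromethyl group and a double bond to N9; N2 and N9 are linked by a single bond.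

Gas phase, electronic energies, barriers from the separated molecules; the geometries come from B3LYP-D3(BJ)/def2-SVP. From B3LYP-D3(BJ)/def2-SVP to ωB97M-V/def2-TZVP this step's barrier goes from 3.9 kcal/mol to 7.5 kcal/mol: by +3.6 kcal/mol. Its class, 47 steps computed alike, has a median of +3.5 kcal/mol for that change, with eight of ten from +2.8 kcal/mol to +7.6 kcal/mol: this step lies inside that span. Add the class's median to a barrier at B3LYP-D3(BJ)/def2-SVP: in eight of ten or more of these steps the sum lay within 4.1 kcal/mol of the barrier at ωB97M-V/def2-TZVP; on a next step of the class allow for as much. For this step too the sum came within the allowance: 7.4 kcal/mol, 0.1 kcal/mol from its barrier at ωB97M-V/def2-TZVP; with nothing added the two barriers lie 3.6 kcal/mol apart; this step is one of the 47 steps counted.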